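`FC(F)(F)c1cccc([S@H+:7][SiH2-:1])c1`

Sulfur S7 in the left-hand structure of `FC(F)(F)c1cccc([S@H+:7][SiH2-:1])c1>>FC(F)(F)c1cccc([S:7][SiH3:1])c1` carries three different groups: a benzene ring, silicon Si1 and hydrogen H7. The ring also bears a trifluoromethyl group, meta to the sulfur, with one ring carbon between the carbon that holds S7 and the carbon that holds that group. Besides S7, Si1 carries two hydrogens. As drawn, from left to right, this step is a shift of a hydrogen from sulfur to silicon in the Lewis adduct of a silylene with a single thiol molecule, the second half of the insertion into the S-H bond, computed in the gas phase. In the reactant, S7 has a formal positive charge, and it is drawn as a stereocentre. Si1 has a formal negative charge. The two formal charges cancel, and the molecule as a whole is neutral, with the plus and the minus on neighbouring atoms. H7 starts on S7, and the atom that receives it, Si1, is bonded directly to S7. Nothing else is drawn on either side of the arrow. The S7-H7 bond breaks and the Si1-H7 bond forms. What is new in the product, `FC(F)(F)c1cccc([S:7][SiH3:1])c1`, is the Si1-H7 bond: Si1 now bears three hydrogens and S7, S7 bears the ring carbon and Si1, and neither atom carries a formal charge. In this class one molecule passes through the saddle point; its barriers here are measured from the reactant at its lowest located minimum, at B3LYP-D3(BJ)/def2-SVP, on that level's own geometries and harmonic frequencies, the gas ideal at 1 atm, 298.15 K. A free energy of activation holds more than the electronic barrier: the changes in zero-point energy and thermal enthalpy, and the entropy change times minus the temperature. For this step the calculation gives 11.6 kcal/mol in electronic energy and 9.5 kcal/mol in free energy: its correction is -2.1 kcal/mol. 141 of this class's steps give a median correction of -2.2 kcal/mol; their middle four fifths span -2.8 kcal/mol to -1.7 kcal/mol; the step told here lies inside that range. The rule to carry over: electronic barrier less 2.2 kcal/mol gives the barrier in free energy, within 0.6 kcal/mol for at least four in five counted steps. What the median correction gives here, 9.4 kcal/mol, misses the computed 9.5 kcal/mol by 0.1 kcal/mol: inside the margin.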